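`C[C:8](C)=[N+:6]=[N-:3].CS(=O)(=O)/[CH:4]=[CH:1]/C>>CS(=O)(=O)[C@@H:4]1[N:3]=[N:6][C:8](C)(C)[C@H:1]1C`

`C[C:8](C)=[N+:6]=[N-:3].C/[CH:1]=[CH:4]/C>>C[C:8]1(C)[N:6]=[N:3][C@H:4](C)[C@H:1]1C`

As drawn, from left to right, either reaction is a 1,3-dipolar cycloaddition of a diazo compound to an alkene.

One group separates the two drawings: C4 carries methylsulfonyl in the methylsulfonyl member and methyl in the methyl member. Everything else in the reactants is shared. The diazo compound is the same molecule in both: C8 carries two methyl groups and is doubly bonded to N6, which bears the formal plus charge, while N3 at the end of the chain bears the formal minus charge. The other partner is an alkene, C1 doubly bonded to C4, with a methyl group on C1 and the two substituents drawn trans across the double bond. In the methylsulfonyl member, the sulfur of the group is bonded directly to C4 and also holds two oxygens and a methyl group.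

Two bonds form in both members: C8-C1 and N3-C4. As drawn, no bond breaks. C1-C4 drops to a single bond, and C8-N6 drops to a single bond. N6-N3 is drawn double on both sides. The varied group sits on C4, the carbon end of the new bond N3-C4, and C1 next to it is the alkene end of the new bond C8-C1. Each product is a ring of five atoms, C8, N6, N3, C4 and C1, with no formal charges, two methyl groups on C8, a methyl group on C1, and its member's group on C4.

Either member's barrier starts from the separated molecules; every barrier below is computed at B3LYP-D3(BJ)/def2-SVP in the gas phase; each structure is optimised at B3LYP-D3(BJ)/def2-SVP, and the harmonic frequencies are computed on it at the same level; no lower barrier is named where the two lie within 1.0 kcal/mol; the free energies are for 298.15 K, each molecule taken as an ideal gas at 1 atm; two freely moving molecules have become one body at the saddle point, which trades translation and rotation for vibration, and the free energy counts this trade where the electronic energy does not.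

In electronic energy the calculation gives 2.9 kcal/mol for the methylsulfonyl member and 12.2 kcal/mol for the methyl member: the two lie 9.3 kcal/mol apart, and the methylsulfonyl member has the lower barrier.

The methylsulfonyl member's barrier stands at 18.2 kcal/mol and the methyl member's at 26.3 kcal/mol in free energy: the two lie 8.1 kcal/mol apart, and the methylsulfonyl member has the lower barrier.

From electronic energy to free energy the methylsulfonyl member's barrier moves by +15.3 kcal/mol and the methyl member's by +14.1 kcal/mol; the methyl member's barrier less the methylsulfonyl member's makes a gap of +9.3 kcal/mol before the change and of +8.1 kcal/mol after, a move of 1.2 kcal/mol.

Taking the counted pairs of the class together, 124 pairs of 143 reactions, a gap moves by 0.5 kcal/mol in the median where a barrier moves by 13.7 kcal/mol (sizes alone), and by 1.0 kcal/mol or less in eight pairs of ten; counted over the 103 pairs whose gap is called in electronic energy: the same order in free energy in 100, the other order in none, too close to call in 3; this pair is among those counted.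

Where a further pair of the class comes in, the gap in electronic energy carries over to free energy as it is, within 1.0 kcal/mol in eight cases of ten; against a gap's 0.5 kcal/mol, a barrier's own median move is 13.7 kcal/mol: twice as much or more; what is counted is what the change of the kind of energy does to a pair's gap, not the error of the harmonic treatment.

The gap of this pair moves by 1.2 kcal/mol, which lies beyond the 1.0 kcal/mol that covers eight cases of ten; the methylsulfonyl member has the lower barrier in electronic energy and in free energy alike: the order holds.

How often such an estimate holds was counted on some computed cases of the class; for further cases it may hold less often.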